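The forecaster thought first of a sigma bond that would add across a double bond through four centres. The two reactants are `C=[C:7](C)[NH2:3]` and `C[C:2](O)=[C:1](C)C`, and the product is the single molecule `C=[C:7](C)[C:2](C)(O)[C:1](C)(C)[NH2:3]`. Read off the drawn structures, the changes are these: C2-C7 forms, C1-N3 forms, C7-N3 breaks, and C2-C1 drops to a single bond. The reacting atoms C1, C2, C7 and N3 close a ring of four atoms at the transition state.

The forecaster reasoned that such an addition through four centres would have no favourable orbital arrangement. It reasoned further that the bond between C7 and N3 should be strong, because an unsaturated carbon carries the nitrogen and the neighbouring double bond would reinforce the link. The forecaster argued that no acid and no catalyst would be on hand to help the cleavage. Some polar help was thought to be possible, with the nitrogen lone pair expected to reach for C1. The forecaster judged that the hydroxyl group would make C1 the nucleophilic end of its double bond, and it reasoned that attack by nitrogen there would be mismatched. From these arguments the forecaster expected a very high barrier, of the kind it thought typical for forbidden insertions through four centres.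

On the geometry, the forecaster expected C7-N3 to be substantially stretched at the saddle point. The forming C1-N3 contact should remain long in its view, because two methyl groups sit on C1. The forecaster judged that the breaking bond would be well advanced while the forming bonds would be partly made, and it concluded that the transition state would be central.

The saddle point and the energies are the RGD1 data set's: electronic energies at B3LYP-D3/TZVP in the gas phase, each side as the set optimised it, each molecule on its own. The set assigned the saddle point to this reaction with a trained classifier and reports no path followed from it at a DFT level. Bond orders (Wiberg, IAO basis) and IAO charges are ours, at B3LYP-D3(BJ)/def2-SVP on the set's geometries.

The geometry of the four-membered ring comes first. The optimised saddle point has C2-C7 at 1.77 Å at the transition state, the carbon-carbon contact of the ring. The nitrogen then stands between its two carbon partners, with C1-N3 at 1.99 Å. On this forming contact, the forecast of 2.20 Å for C1-N3 is 0.21 Å longer than the calculated value. The bond that breaks appears as C7-N3 at 1.51 Å. The forecast of 1.95 Å for C7-N3 is 0.44 Å longer than the calculated value. Set side by side, C1-N3 at the transition state, 1.99 Å, is longer than C7-N3, 1.51 Å.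

The bond orders put the same ring in another measure. The analysis assigns a C2-C7 bond order of 0.66 at the transition state and a C1-N3 bond order of 0.44. For the bond to be broken it finds a C7-N3 bond order of 0.91, and for the former double bond a C2-C1 bond order of 1.08. Expressed as shares of the change between reactant and product, C2-C7 stands at 68% of its change in bond order, and C1-N3 stands at 44% of its change in bond order. For the third bond, C7-N3 stands at 21% of its change in bond order. The breaking bond is thus less advanced than the forecaster expected, and it lags behind both forming bonds. The spread among these shares is condensed in a synchronicity of 0.73 at the transition state. Over the whole set, the three forming and breaking bonds have made 44% of their change in bond order on average at the transition state. As to where the saddle point lies between the two sides, the blind forecast that the transition state would be central holds: the transition state is central.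

The energies remain. The addition has a reaction energy of -11.2 kcal/mol. The back reaction faces a reverse barrier above the product that comes to 69.2 kcal/mol. In the forward direction the calculation finds a barrier above the separate reactants that comes to 58.0 kcal/mol. Regarding this height, the blind forecast of 88.0 kcal/mol for the barrier lies 30.0 kcal/mol over the calculated value.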